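In `CO[Si:3]C.COc1cccc([SiH3:4])c1>>COc1cccc([SiH2:4][Si@H:3](C)OC)c1`, Si3 carries a methoxy group and a methyl group, and these two groups are its only substituents. Si4 carries three hydrogens, H4 among them, and a benzene ring, which bears a methoxy group meta to Si4. Partner A is `CO[Si:3]C`, which bears Si3, and partner B is `COc1cccc([SiH3:4])c1`, which bears Si4 and H4. The step drawn here, read from left to right, is an insertion of a silylene into the Si-H bond of a hydrosilane.

Reading the two sides against each other, two bonds form, Si3-Si4 and Si3-H4, and one breaks, Si4-H4. The methoxy group and the methyl group stay on Si3, which has four substituents in the product. The ring and the two remaining hydrogens stay on Si4. The ring is attached to Si4 through one ring carbon, and none of its bonds is among those that change. H4 moves from Si4 to Si3, and the two silicon atoms end up joined.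

How long are the three bonds at the saddle point, and which silicon atom is nearer to H4 there? The optimised saddle point, with a single imaginary frequency of 290i cm-1, has Si3-Si4 at 2.45 Å and Si3-H4 at 1.82 Å and Si4-H4 at 1.67 Å at the transition state. Si4-H4 at the transition state, 1.67 Å, is shorter than Si3-H4, 1.82 Å. As points of reference, the path has Si4-H4 measuring 1.50 Å at the reactant end of the path, Si3-Si4 measuring 2.36 Å at the product end of the path and Si3-H4 measuring 1.50 Å.

A second gauge is the bond order, and the charges are IAO charges and the bond orders are of Wiberg's kind, in the IAO basis, at B3LYP-D3(BJ)/def2-SVP. The saddle point has an Si3-Si4 bond order of 0.63 at the transition state, an Si3-H4 bond order of 0.46 and an Si4-H4 bond order of 0.45. How far has each bond come? Si3-Si4 stands at 67% of its change in bond order, Si3-H4 stands at 49% of its change in bond order, and Si4-H4 stands at 50% of its change in bond order. Comparing the bonds gives two statements: at the transition state, Si3-H4 is less advanced than Si3-Si4, and at the transition state, Si4-H4 is less advanced than Si3-Si4.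

Where between reactant and product does this structure lie? The three forming and breaking bonds have made 55% of their change in bond order on average at the transition state, and this is a central transition state. Along the reaction coordinate, the path runs in one stage.

Which partner gives up electrons on the way to the saddle point? Partner A has given up 0.03 e of charge at the transition state, and partner B has taken up 0.03 e of charge at the transition state.

How high is the barrier? From here on, what follows is free energy (harmonic, 1 atm) at ωB97M-V/def2-TZVP on geometries from B3LYP-D3(BJ)/def2-SVP in the gas phase, with each barrier counted from the separated molecules, wherever nothing else is named. The calculation gives a barrier of 21.3 kcal/mol above the separated molecules, in free energy (harmonic, 1 atm) at ωB97M-V/def2-TZVP//B3LYP-D3(BJ)/def2-SVP in the gas phase.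

What does it cost to bend each partner into its shape at the saddle point? The electronic distortion energy of partner B at B3LYP-D3(BJ)/def2-SVP in the gas phase, 20.2 kcal/mol, is larger than that of partner A, 1.5 kcal/mol. The energy balance of the two distorted partners comes next: the 1.5 kcal/mol of electronic energy to distort partner A, the 20.2 kcal/mol of electronic energy to distort partner B and the electronic interaction energy of -14.4 kcal/mol between them add up to the barrier of 7.3 kcal/mol in electronic energy above the separated molecules at B3LYP-D3(BJ)/def2-SVP in the gas phase.

Where does the step end? The computed profile closes with a reaction energy of -25.3 kcal/mol between the separate, relaxed molecules of the two sides, in free energy (harmonic, 1 atm) at ωB97M-V/def2-TZVP//B3LYP-D3(BJ)/def2-SVP in the gas phase.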